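The frontier orbitals come first, and for them the two molecules need their names: partner A is `C[N:5]=[C:10]=[N:2]c1ccc(F)cc1`, which bears N2, N5 and C10, and partner B is `[O:1]=[CH:6][OH:3]`, which bears O1, O3, C6 and H3. Partner A has the HOMO of partner A at -6.1 eV at B3LYP-D3(BJ)/def2-SVP and the LUMO of partner A at -0.8 eV at B3LYP-D3(BJ)/def2-SVP. Partner B has the HOMO of partner B at -8.0 eV at B3LYP-D3(BJ)/def2-SVP and the LUMO of partner B at -0.1 eV at B3LYP-D3(BJ)/def2-SVP. Which pairing of a filled orbital on one partner with an empty orbital on the other has the narrower gap? The gap from the HOMO of partner B to the LUMO of partner A at B3LYP-D3(BJ)/def2-SVP, 7.2 eV, is larger than the gap from the HOMO of partner A to the LUMO of partner B at B3LYP-D3(BJ)/def2-SVP, 6.0 eV.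

What do the two partners have to do to each other? The step as drawn is `C[N:5]=[C:10]=[N:2]c1ccc(F)cc1.[O:1]=[CH:6][OH:3]>>C/[N:5]=[C:10](/[NH:2]c1ccc(F)cc1)[O:1][CH:6]=[O:3]`. As drawn, from left to right, this step is an addition of a carboxylic acid to a carbodiimide over a ring of six, giving the O-acylisourea.

Which bonds are at stake? In partner A, C10 stands between two nitrogens: N2 carries the fluorinated benzene ring and N5 the methyl group. In partner B, C6 bears the doubly bonded O1 and the singly bonded O3, and H3 is attached to O3. Two bonds form, N2-H3 and C10-O1, and one breaks, O3-H3. In the drawing, O1-C6 drops to a single bond, C6-O3 rises to a double bond, and N2-C10 drops to a single bond.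

How far apart are the reacting atoms at the saddle point? The optimised structure has N2-H3 at 1.18 Å and C10-O1 at 2.09 Å and O3-H3 at 1.32 Å at the transition state.

Does H3 change partners while O1 is still distant from C10, or do all three bonds move in step? To compare them on one scale: the charges are IAO charges and the bond orders are of Wiberg's kind, in the IAO basis, at B3LYP-D3(BJ)/def2-SVP. In the calculation, N2-H3 has covered 58% of the way to its product bond order at the transition state, and O3-H3 has covered 59% of the way to its product bond order. By contrast, C10-O1 has covered 26% of the way to its product bond order. As for the sequence, along the path C10-O1 lags behind O3-H3.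

Where between the two ends of the path does the saddle point lie? On average the three forming and breaking bonds stand at 48% of their change in bond order at the transition state, and the transition state is central. How many stages does the path have? The path has a single stage.

How high is the pass? For the energies, the setting, unless another is named: electronic energy, ωB97M-V/def2-TZVP//B3LYP-D3(BJ)/def2-SVP, the gas phase, with a barrier measured from the complex of the two partners. The calculation arrives at a barrier of 17.2 kcal/mol above the complex of the two partners, in electronic energy at ωB97M-V/def2-TZVP//B3LYP-D3(BJ)/def2-SVP in the gas phase.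

Where does the step end? The computed balance of the step is a -4.8 kcal/mol reaction energy between the minima at the two ends of the path, in electronic energy at ωB97M-V/def2-TZVP//B3LYP-D3(BJ)/def2-SVP in the gas phase.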